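Look at what sits on the reacting atoms, and take it straight from the drawing: `CC(C)/[C:1](C)=[S+:8]/[O-:4].FC(F)(F)[C:3]#[C:7]C(F)(F)F>>CC(C)[C@:1]1(C)[S:8][O:4][C:7](C(F)(F)F)=[C:3]1C(F)(F)F`. What does C1 carry on the left? It carries a methyl group and an isopropyl group, and a double bond joins it to S8. The branching carbon of the isopropyl group stands next to C1 and bears two methyl groups of its own. S8 has a formal positive charge, and it is joined to O4, which has a formal negative charge. You can therefore read a chain of three atoms off the drawing: C1, S8 and O4. And the partner? A triple bond joins C3 and C7, and each of these two carbons bears one trifluoromethyl group. You will find no hydrogen on either of them, and the two ends of the molecule are drawn alike.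

As drawn, from left to right, this step is a 1,3-dipolar cycloaddition of a sulfine (a thiocarbonyl oxide) to an alkyne.

What must change to get from the left side to the right? Two bonds form. C1-C3 is a new bond between the carbon with the methyl and isopropyl groups and one alkyne carbon. O4-C7 is a new bond between the oxygen and the other alkyne carbon. No bond breaks as drawn. C1-S8 drops to a single bond, and C3-C7 drops to a double bond. S8-O4 is drawn as a single bond on both sides, but the formal charges on S8 and O4 are gone from the product.

What do you get on the right? You get a five-membered ring that runs from C1 to S8, on to O4, on to C7, on to C3 and back to C1. Its one double bond lies between C3 and C7, and each of these carbons still bears its trifluoromethyl group. And C1? It now has four different neighbours: the methyl group, the isopropyl group, S8 and C3. The product is drawn with a defined configuration at that carbon. S8 sits in the ring between C1 and O4, and O4 sits between S8 and C7. On the path between the two ends, at the saddle point, the reacting atoms C1, C3, C7, O4 and S8 form a ring of five atoms.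

How far a bond has come means the share that it has made of its change in Wiberg bond order between the path's two ends; energies are electronic, at B3LYP-D3(BJ)/def2-SVP, in the gas phase, counted from the complex of the two partners. The barrier comes to 14.5 kcal/mol, the reaction energy to -57.4 kcal/mol. The saddle point in numbers: C1-C3 2.47 Å (bond order 0.24) and O4-C7 1.95 Å (bond order 0.38). At the saddle point the two forming bonds have come 28% of their way on the mean; its class, 405 steps computed alike, has a median of 30%, with eight of ten from 28% to 31%: this step lies at the lower edge of that span, within a point of its end. These steps split at their median reaction energy, -57.5 kcal/mol: the more downhill half has its saddle points at a median of 29%, the other half at 30%: within a point of each other: in this class the two halves do not part; this step is of the less downhill half. Over 87 classes computed alike the classes' saddle points lie at a median of 27% in the most downhill third of the classes, by their median reaction energies (-107.9 kcal/mol to -31.5 kcal/mol), of 39% in the middle third and of 51% in the third at the uphill end (-9.5 kcal/mol to +39.7 kcal/mol); this step's class, at -57.5 kcal/mol, stands in the first third; for related steps textbooks know this direction, the more downhill the earlier the saddle point, as the Hammond postulate. A next step of this step's class has 2 points to allow for around the class's median: eight of ten or more of its steps keep within that. Oxidised sulfur needs a larger basis than def2-SVP. On the same geometries the more reliable ωB97M-V/def2-TZVP gives this step a barrier of 20.8 kcal/mol and a reaction energy of -49.6 kcal/mol. At ωB97M-V/def2-TZVP the median reaction energy for this step's class would be about -50 kcal/mol in place of -57.5 kcal/mol.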